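`CC(C)C[C:5](=[CH2:3])[CH2:4][S@@+:7](C)[CH2-:1]>>CC(C)C[C:5]([CH2:3][CH2:1][S:7]C)=[CH2:4]`

`CCO[C:5](=[CH2:3])[CH2:4][S@+:7](C)[CH2-:1]>>CCO[C:5]([CH2:3][CH2:1][S:7]C)=[CH2:4]`

The pair shown is made of two reactions of a single class: each time, from left to right as drawn, a [2,3]-sigmatropic rearrangement of an allylic sulfonium or ammonium ylide.

The one change between the two structures is the group on C5: the isobutyl member carries an isobutyl group there, joined through a methylene carbon, and the ethoxy member carries an ethoxy group, joined through oxygen. On the left-hand side of each reaction stands a sulfonium ylide. S7 bears the positive charge, a methyl group, the methylene carbon C4 and the carbon C1, which bears the negative charge. C4 is bonded to C5, and C5 is double-bonded to the terminal methylene carbon C3. On the right-hand side stands a neutral open-chain sulfide with no formal charges. In both reactions, C3-C1 forms and C4-S7 breaks. C5-C4 rises to a double bond, and C3-C5 drops to a single bond. The terminal methylene carbon of the right-hand side is therefore C4, and C3 and C1 now form a two-carbon link between C5 and S7. On both sides of each reaction, the changed group stands on C5, an atom whose bonds change, and C5 is bonded to both C3 and C4.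

The reaction energies compared are electronic ones, from the single level B3LYP-D3(BJ)/def2-SVP; which member has the lower, that is the more negative, reaction energy is said only for differences above 1.0 kcal/mol; either member's reaction energy is a difference between the reactant and the product, each at its lowest located minimum: right-hand side less left-hand side; in the solvent model no structure is relaxed again: reactants and products stand as optimised in the gas phase.

The reaction energies in the gas phase are -55.5 kcal/mol (the isobutyl member) and -58.0 kcal/mol (the ethoxy member): the ethoxy member is lower in reaction energy by 2.5 kcal/mol.

For the reaction energy in a conductor-like polarizable continuum model of toluene the calculation returns -55.1 kcal/mol for the isobutyl member and -57.3 kcal/mol for the ethoxy member: a difference of 2.2 kcal/mol, and the ethoxy member lies lower.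

The difference, the ethoxy member's reaction energy less the isobutyl member's, is what a formal exchange would cost or give: the ethoxy member's reaction forwards together with the isobutyl member's backwards.

The step from the gas phase to the conductor-like model of toluene changes the reaction energy of the isobutyl member by +0.4 kcal/mol and that of the ethoxy member by +0.7 kcal/mol; that takes the difference from -2.5 kcal/mol to -2.2 kcal/mol: a change of 0.3 kcal/mol.

The count for this class covers 32 pairs built from 41 reactions: the median shift of a reaction energy is 0.7 kcal/mol in size, the median change of a difference 0.3 kcal/mol; eight in ten differences change by 1.4 kcal/mol or less; for the 12 pairs that can be ranked in the gas phase, the ranking in the conductor-like model of toluene is the same in 12, reversed in none and too close to call in none; this pair was itself counted for the class.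

If a pair is a new one of this class, take the difference as it stands in the gas phase and use that value in the conductor-like model of toluene: eight pairs out of ten stay within 1.4 kcal/mol; in 12 of the 12 ranked pairs the lower member stays the same; single reaction energies are shifted at least twice as much, 0.7 kcal/mol against 0.3 kcal/mol in the median; the 1.4 kcal/mol reflects how the differences scatter, not how accurate the continuum model is.

The rule, applied to this pair, misses by 0.3 kcal/mol, within the 1.4 kcal/mol allowed; the ethoxy member stays the lower member, in the gas phase and in the conductor-like model of toluene.

How often such an estimate holds was counted on some computed cases of the class; for further cases it may hold less often.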